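Both sides of this step carry the same bonds, the same stereocentre and the same quinazolinone core, and only the shape of one ring is at stake. Here is the molecule: `[CH2:8]1[CH2:2][N:6]([n:5]2[c:7]([C@@H](N(c3c(OC)cc(OC)cc3)C(Nc3ccc(F)cc3)=O)C)nc3ccccc3c2=O)[CH2:4][CH2:1][N:3]1C=O`

The origin of both energies and geometries is a neural network potential named OrbMol v2.

The ring to watch runs C4-C1-N3-C8-C2-N6, and N6 bonds back to C4 to complete it.

What happens here is a piperazine ring passing out of its chair.

N6 is also bonded to N5 of the quinazolinone, and C7 next door carries the side chain with the urea, the dimethoxyphenyl ring and the fluorophenyl ring. N3, across the ring, carries a formyl group. The drawing gives connections and leaves the shape open. What form does the ring reach? How does N6 respond as the ring moves, and what about N3 under its formyl group? How does the ring sit against the quinazolinone at the top of the climb? Where does the far minimum lie?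

From the chair the ring moves to a boat-like form. The angle sum at N6 goes from about 350° in the chair to 348° in the transition state and to about 340° in the boat-like form. The angle sum at N3 is about 360° in the chair, 360° in the transition structure and about 360° in the boat-like form. The tilt about N5-N6, counted from flat, is about 80° at the saddle point.

The potential was fitted to ωB97M-V with def2-TZVPD.

Now the energies.

The measure is gas-phase electronic energy, from the first minimum.

Leaving the chair takes a climb of 4.2 kcal/mol to the saddle point.

A single starting conformer lies behind the barrier.

The boat-like form sits behind a return barrier of 5.5 kcal/mol. The second minimum sits 1.3 kcal/mol below the first.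

The other chair lies beyond this step and was not calculated.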